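Look at the reacting atoms in `C[C:2](=O)[O:7]/[C:8](C)=[CH:3]\[C:6](C)=[N:9]\c1ccco1>>C[C:2](=O)[N:9](c1ccco1)/[C:6](C)=[CH:3]\[C:8](C)=[O:7]`. What sits on O7? An acetyl group, with C2 as its carbonyl carbon and a methyl group on C2; on its other side, O7 is bound to C8. And on N9? A furyl group, attached through the ring carbon next to the furan oxygen, and a double bond to C6. C8 and C6 each carry a methyl group, and between them stands C3, a carbon with a single hydrogen. As drawn, from left to right, this step is a 1,5-shift of an acyl group from oxygen to nitrogen.

Which bonds must change, then? You can read them off the two sides, atom by atom. N9-C2 forms and O7-C2 breaks: C2 passes with its methyl group and its carbonyl oxygen from O7 to N9. Along the chain, C8-O7 rises to a double bond, C3-C8 drops to a single bond, C6-C3 rises to a double bond, and N9-C6 drops to a single bond. What do you have on the right-hand side? O7 is a carbonyl oxygen on C8, and C8 is a ketone carbon joined to C3 and to its methyl group. N9 carries three carbons: C2, C6 and the furyl carbon. What is C2 part of on each side? On the left it belongs to an ester, on the right to an amide.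

The barriers told here are electronic energies, all at B3LYP-D3(BJ)/def2-SVP; the structures are the gas-phase ones throughout, and a solvent model is laid on them in single-point calculations; a barrier is counted from the reactant at its lowest located minimum. This step has a barrier of 10.4 kcal/mol in the gas phase and one of 10.0 kcal/mol in a conductor-like polarizable continuum model of toluene, a shift of -0.4 kcal/mol with the change of medium. Looking at all 155 counted steps of this class, the median shift of the barrier is -0.9 kcal/mol; eight of ten lie between -1.5 kcal/mol and -0.2 kcal/mol; this step belongs to those counted and lies within that span. With a further step of the class in view, its barrier in the gas phase less 0.9 kcal/mol stands for the one in the conductor-like model of toluene, in most cases within 0.7 kcal/mol, the farthest that the span runs from its median; such a margin leaves the continuum model's own error aside; with 0.7 kcal/mol of margin on 0.9 kcal/mol, eight cases of ten share the sign of the shift, while its size runs from -1.5 kcal/mol to -0.2 kcal/mol. With this step's own numbers the rule reads 10.4 kcal/mol less 0.9 kcal/mol, or 9.5 kcal/mol; computed in the conductor-like model of toluene, the barrier is 10.0 kcal/mol, and that leaves 0.5 kcal/mol, inside the margin; without the 0.9 kcal/mol of the rule the gap is 0.4 kcal/mol, the smaller of the two: here the 0.9 kcal/mol takes the estimate further off.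

How often such an estimate holds was counted on some computed cases of the class; for further cases it may hold less often.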